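A: The forecaster began from the drawn step, `C[C@@H:4]1[CH:1]=[C:2](c2ncco2)[CH2:3][C:9](=O)[O:6]1>>C/[CH:4]=[CH:1]\[C:2](c1ncco1)=[CH2:3].O=[C:9]=[O:6]`. It thought of the six-membered ring opening in one cyclic motion, with carbon dioxide leaving and a conjugated diene staying.

B: As drawn, from left to right, this step is a retro-hetero-Diels-Alder loss of carbon dioxide from a 3,6-dihydro-2-pyranone to a diene. Which atoms make up the ring?

A: C4, C1, C2, C3, C9 and O6, with the methyl group on C4 and the oxazolyl group on C2. C3-C9 and C4-O6 break. C2-C1 drops to a single bond, while C3-C2, C1-C4 and O6-C9 each rise to a double bond.

B: What lengths should the two breaking bonds reach?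

A: The forecaster reasoned that a carbon-carbon bond starts out longer than a carbon-oxygen bond. It expected C3-C9 to stay the longer of the two at the transition state.

B: And the height of the climb?

A: The forecaster argued that breaking two ring bonds would be only partly repaid at the saddle point. The methyl group, the oxazolyl group and the new diene conjugation should trim that cost.

B: Where should the saddle point sit along the path?

A: The forecaster judged the step close to thermoneutral or mildly downhill, and it concluded that the transition state would be central.

B: What does the calculation give for C3-C9?

A: It has C3-C9 at 1.52 Å at the reactant end of the path and C3-C9 at 1.74 Å at the transition state. The forecast of 2.30 Å for C3-C9 is 0.56 Å longer than the calculated value.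

B: And C4-O6?

A: The optimised geometries give C4-O6 at 1.44 Å at the reactant end of the path and C4-O6 at 2.28 Å at the transition state. The forecast of 2.05 Å for C4-O6 is 0.23 Å shorter than the calculated value. Before the next question, a convention: bond orders are Wiberg bond orders in the IAO basis and charges are IAO charges, at B3LYP-D3(BJ)/def2-SVP.

B: How far have the two breaking bonds come?

A: C3-C9 has covered 33% of the way to its product bond order at the transition state, while C4-O6 has covered 76% of the way to its product bond order. The two breaking bonds have made 54% of their change in bond order on average. The bonds themselves show a C3-C9 bond order of 0.65 and a C4-O6 bond order of 0.22.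

B: And those whose order goes up?

A: They stand at a C3-C2 bond order of 1.22, a C1-C4 bond order of 1.47 and an O6-C9 bond order of 1.51. The ring double bond stands at a C2-C1 bond order of 1.37.

B: Where does that place the saddle point?

A: The step has a synchronicity of 0.60 at the transition state. The blind forecast that the transition state would be central holds: the saddle point is central.

B: What happens at the ring oxygen?

A: The path has O6 with a charge of -0.34 e at the reactant end of the path and O6 with a charge of -0.46 e at the transition state.

B: Now the energies.

A: For these, unless something else is named, an energy here is an electronic energy at ωB97M-V/def2-TZVP on geometries from B3LYP-D3(BJ)/def2-SVP in the gas phase, and a barrier is counted from the minimum at the reactant end of the path.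

B: Does the medium move the barrier?

A: Going from the gas phase to a conductor-like polarizable continuum model of toluene at B3LYP-D3(BJ)/def2-SVP, in electronic energy, lowers the barrier, counted from the reactant at its lowest located minimum, by 1.5 kcal/mol. Going from the gas phase to a conductor-like polarizable continuum model of acetonitrile at B3LYP-D3(BJ)/def2-SVP, in electronic energy, lowers the barrier, counted from the reactant at its lowest located minimum, by 3.0 kcal/mol.

B: And the gas-phase barrier, level by level?

A: With the saddle point and the minima on both sides kept as optimised at B3LYP-D3(BJ)/def2-SVP, the barrier in electronic energy above the minimum at the reactant end of the path in the gas phase comes to 41.5 kcal/mol at B3LYP-D3(BJ)/def2-SVP, 41.8 kcal/mol at B3LYP/6-31G(d), 40.7 kcal/mol at B3LYP-D3(BJ)/6-31G(d), 47.4 kcal/mol at ωB97X-D/def2-TZVP and 49.0 kcal/mol at ωB97M-V/def2-TZVP. The blind forecast of 36.0 kcal/mol for the barrier in electronic energy above the minimum at the reactant end of the path at ωB97M-V/def2-TZVP//B3LYP-D3(BJ)/def2-SVP in the gas phase lies 13.0 kcal/mol under the calculated value.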